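What barrier does this step have, and how far apart do the two reacting carbons stand at the saddle point?

Begin with what the forecaster could see: the structures, the bonds that change, the level, the medium and what was asked. It could see no number from the calculation. The step as drawn is `c1c(OC)c(OC)cc2C(=O)/C(Cc21)=C/c1[cH:5][cH:8][c:6](O)c(c1)C.[CH3:9]>>C1(C=C(/C=C2\Cc3cc(c(cc3C2=O)OC)OC)[CH:5][C@H:8]([CH3:9])[C:6]=1O)C`. What happens here is an attack of a small carbon radical on a carbon of a six-membered aromatic ring. C9 is the carbon of the methyl radical. C8 carries a hydrogen and is bonded to C5 and C6, and C6 bears the hydroxyl group. C8-C9 forms, and in the drawn product C5-C8 and C8-C6 are single bonds.

The forecaster reasoned that a barrier would arise because the ring would begin to lose its aromatic stabilisation before much of the new bond had formed. It reasoned that the spin in the adduct would sit on C5, on C6 and on the ring carbon para to C8. The forecaster thought the carbon bearing the unsaturated side chain would carry no formal spin, so that chain should give only weak stabilisation. The forecaster judged that the hydroxyl group on C6 would offer a small stabilisation, and it thought any polar effect would be small. The forecaster concluded that the barrier should lie close to that for methyl addition to a simple benzene ring. The forecaster expected an exothermic addition to have an early transition state, and it guessed that the forming bond would be long there. It reasoned that methyl additions to arenes would be the guide for that length.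

Now for the calculation: the zero is the separate molecules, with gas-phase electronic energy. Coordinates and energies were obtained with OrbMol v2, a neural network potential.

This step carries a 9.1 kcal/mol barrier. The blind forecast of 7.5 kcal/mol for the barrier lies 1.6 kcal/mol under the calculated value. For the two sides as a whole, the calculation returns a -16.1 kcal/mol reaction energy between the separated, relaxed molecules of the two sides. The barrier belongs to one initial conformer.

Now set the ring bonds at C8 side by side. The computed structures have a C5-C8 separation of 1.38 Å at the path's start and C8-C6 measuring 1.39 Å at the reactant end. Beside them stand C5-C8 measuring 1.41 Å in the transition structure and C8-C6 measuring 1.41 Å in the transition state. Then come C5-C8 measuring 1.50 Å at the product end and C8-C6 measuring 1.49 Å at the end of the path.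

For the new bond, the optimised structures give C8-C9 measuring 1.54 Å at the product end and C8-C9 measuring 2.17 Å in the transition structure. The forecast of 2.28 Å for C8-C9 is 0.11 Å longer than the calculated value. The potential imitates ωB97M-V/def2-TZVPD. The energy of the separated reactants was raised by four tenths of a kcal/mol, to match DFT on steps of this kind.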